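We start with the line that the forecaster looked at, and we write it across the board: `CS[C:9](=[S:2])[O:7][C:3]1([CH:5]2CCC2)CCC1>>CS[C:9]([SH:2])=[O:7].C1C[C:3](=[C:5]2CCC2)C1`. As drawn, from left to right, this step is a Chugaev elimination.

The forecaster pictured the thiocarbonyl sulfur S2 reaching over to pick up H5 from C5 through a cycle of six atoms. Let us read the drawing slowly before we go on. C9 carries a methylthio group, a double bond to S2 and a single bond to O7. O7 is attached to C3, a carbon of a four-membered ring. C3 also carries C5, a carbon of a second four-membered ring, and C5 bears H5. On the product side H5-S2 forms, while H5-C5 and C3-O7 break. C5-C3 rises to a double bond, O7-C9 rises to a double bond, and C9-S2 drops to a single bond.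

Next come the forecaster's two opposing considerations. The forecaster reasoned that a positive charge developing at the tertiary carbon C3 would be well stabilized. It reasoned that the carbon-oxygen bond could stretch far before the hydrogen moved. That route should lower the barrier. Working the other way, flattening C3 and C5 within their rings should cost energy at the transition state. The forecaster judged these two effects against each other to reach its barrier. The forecaster assumed that the carbon-oxygen cleavage would run ahead of the hydrogen transfer. The forecaster pictured H5-C5 as stretched and H5-S2 as still long at the saddle point. The forecaster concluded that the heavy-atom changes would place the transition state about midway along the path, and that it would be central.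

Now we turn to the calculation, and we begin at the saddle point itself. The optimised structure has a single imaginary frequency of 226i cm-1, and the reacting atoms form a ring of six atoms. For the hydrogen and the oxygen on either side of C5-C3, we have an angle H5-C5-C3-O7 of 16° at the transition state.

Let us follow the hydrogen. On the carbon side, the reactant has an H5-C5 distance of 1.10 Å at the reactant end of the path. At the saddle point we find an H5-C5 distance of 1.17 Å at the transition state, and the forecast of 1.32 Å for H5-C5 is 0.15 Å longer than the calculated value. Now we look across to the sulfur, where the saddle point has an H5-S2 distance of 1.95 Å. The forecast of 1.72 Å for H5-S2 is 0.23 Å shorter than the calculated value. At the far end of the hydrogen's journey stands an H5-S2 distance of 1.37 Å at the product end of the path. On the oxygen side of the ring, we begin from a C3-O7 distance of 1.46 Å at the reactant end of the path and arrive at a C3-O7 distance of 2.18 Å at the transition state.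

Distances alone leave us with a question, so we write a second column on the board. Now the bond orders: bond orders are Wiberg bond orders in the IAO basis and charges are IAO charges, at B3LYP-D3(BJ)/def2-SVP. For the three bonds we have been following, the saddle point has H5-S2 with a bond order of 0.22 at the transition state, H5-C5 with a bond order of 0.67 and C3-O7 with a bond order of 0.24. Around the rest of the ring stand C5-C3 with a bond order of 1.22, O7-C9 with a bond order of 1.52 and C9-S2 with a bond order of 1.32. The bond order of H5-C5 at the transition state, 0.67, is larger than that of C3-O7, 0.24. We can put each of the three on its own scale. C3-O7 stands at 72% of its change in bond order at the transition state, while H5-C5 stands at 28% of its change in bond order. H5-S2 stands at 23% of its change in bond order. On average the three forming and breaking bonds stand at 41% of their change in bond order. On the position of the saddle point along the path, the blind forecast that the transition state would be central holds: this is a central transition state.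

What sort of path do we have, then? The path runs in two stages through a single transition state, with no minimum between them. Along the path C3-O7 changes before H5-S2, and along the path H5-C5 lags behind C3-O7. Along the path H5-C5 and H5-S2 change together. One number for the whole rearrangement is a synchronicity of 0.63 at the transition state. We can also watch the mode that carries the structure across the saddle. C3-O7 makes up 73% of the stretching of the three forming and breaking bonds in the imaginary mode, H5-S2 makes up 20% of the stretching of the three forming and breaking bonds in the imaginary mode and H5-C5 makes up 7% of the stretching of the three forming and breaking bonds in the imaginary mode.

Two atoms of the ring deserve a line for their charges, each beside its starting value. At the oxygen we write O7 with a charge of -0.31 e at the reactant end of the path and O7 with a charge of -0.47 e at the transition state. At the sulfur we write S2 with a charge of -0.20 e at the reactant end of the path and S2 with a charge of -0.25 e at the transition state.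

That leaves the energies, which we have kept for the bottom corner of the board. Here we fix the convention: unless the sentence names something else, read every energy as free energy (low modes after Grimme, 1 M) at ωB97M-V/def2-TZVP on geometries from B3LYP-D3(BJ)/def2-SVP in the gas phase and every barrier as measured from the minimum at the reactant end of the path. The two ends of the path come first, with a reaction energy that comes to 2.7 kcal/mol between the minima at the two ends of the path, in free energy (low modes after Grimme, 1 M) at ωB97M-V/def2-TZVP//B3LYP-D3(BJ)/def2-SVP in the gas phase. For the climb to the saddle point, the calculation arrives at a barrier that comes to 33.2 kcal/mol above the minimum at the reactant end of the path, in free energy (low modes after Grimme, 1 M) at ωB97M-V/def2-TZVP//B3LYP-D3(BJ)/def2-SVP in the gas phase. The blind forecast of 30.0 kcal/mol for the barrier in free energy (low modes after Grimme, 1 M) above the minimum at the reactant end of the path at ωB97M-V/def2-TZVP//B3LYP-D3(BJ)/def2-SVP in the gas phase lies 3.2 kcal/mol under the calculated value.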